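Let me read the two molecules as drawn. One is `C/[N+:4]([O-:3])=[CH:8]/C1CC1`. The other is `CO[C:5]#[C:2]C`. In the nitrone, N4 carries a methyl group and a formal positive charge. O3 is bonded to N4 and carries the formal negative charge. C8 is double-bonded to N4, and it carries a hydrogen and a cyclopropyl ring. In the alkyne, C5 and C2 are joined by a triple bond. C5 carries the methoxy group. C2 carries a methyl group. The two ends of the triple bond differ, and that is what I have to keep track of.

The nitrone closes through O3 and C8. The alkyne offers C5 and C2. That gives two ways round, and I draw both. One way runs `C/[N+:4]([O-:3])=[CH:8]/C1CC1.CO[C:5]#[C:2]C>>CO[C:5]1=[C:2](C)[C@H:8](C2CC2)[N:4](C)[O:3]1`. This is the methoxy-bearing carbon at oxygen path. Its new bonds are C8-C2 and O3-C5. The other way runs `C/[N+:4]([O-:3])=[CH:8]/C1CC1.CO[C:5]#[C:2]C>>CO[C:5]1=[C:2](C)[O:3][N:4](C)[C@H:8]1C1CC1`. This is the methoxy-bearing carbon at carbon path. Its new bonds are C8-C5 and O3-C2. Each way, two bonds form. Each way, C8-N4 drops to a single bond, and C2-C5 goes from triple to double as drawn. Each product has a ring of five atoms: C5, C2, C8, N4 and O3. The neighbours of O3 are what differ. In one product O3 sits on C5, the carbon with the methoxy group. In the other it sits on C2, the carbon with the methyl group.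

Now to what a forecaster made of these structures. The forecaster reasoned that the methoxy group would push electron density onto C2 and would leave C5 relatively positive. The forecaster thought that O3 would be the nucleophilic end of the nitrone and that C8 would be its electrophilic end. The forecaster argued that the filled alkyne orbital would mix with the empty nitrone orbital. It reasoned that the best match would put C2 onto C8 and C5 onto O3. The forecaster expected that the methoxy-bearing carbon at oxygen path would have the lower barrier.

What follows is electronic energy at ωB97M-V/def2-TZVP on geometries from B3LYP-D3(BJ)/def2-SVP in the gas phase, with each barrier counted from the separated molecules, wherever nothing else is named. On the two barriers, the blind forecast that the methoxy-bearing carbon at oxygen path would have the lower barrier does not hold: the barrier in electronic energy above the separated molecules at ωB97M-V/def2-TZVP//B3LYP-D3(BJ)/def2-SVP in the gas phase on the methoxy-bearing carbon at oxygen path, 13.4 kcal/mol, and that on the methoxy-bearing carbon at carbon path, 13.9 kcal/mol, are about the same.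

Next I follow each path to its saddle point. On the methoxy-bearing carbon at oxygen path, C2 with its methyl group meets C8 with its cyclopropyl ring. C5 with its methoxy group meets O3. The reacting atoms form a ring of five atoms at the transition state. The optimised structure has 2.21 Å for C8-C2 and 2.23 Å for O3-C5 at the transition state of the methoxy-bearing carbon at oxygen path.

How far have these two bonds come? The bond orders are of Wiberg's kind, in the IAO basis, at B3LYP-D3(BJ)/def2-SVP. C8-C2 has covered 32% of the way to its product bond order at the transition state of the methoxy-bearing carbon at oxygen path, and O3-C5 has covered 25% of the way to its product bond order.

Now I swap the partners. On the methoxy-bearing carbon at carbon path, C5 with its methoxy group meets C8. C2 with its methyl group meets O3. Here too the reacting atoms form a ring of five atoms at the transition state. This optimised structure has 2.14 Å for C8-C5 and 2.24 Å for O3-C2 at the transition state of the methoxy-bearing carbon at carbon path.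

And how far have C8-C5 and O3-C2 come? C8-C5 has covered 34% of the way to its product bond order, and O3-C2 has covered 26% of the way to its product bond order.

Where do these saddle points sit on their paths? The transition state is early in both paths.

I put the two barriers side by side now. The barrier in electronic energy above the separated molecules at ωB97M-V/def2-TZVP//B3LYP-D3(BJ)/def2-SVP in the gas phase of the methoxy-bearing carbon at carbon path and that of the methoxy-bearing carbon at oxygen path lie 0.5 kcal/mol apart, which counts as about the same. The methoxy-bearing carbon at oxygen path and the methoxy-bearing carbon at carbon path lie too close to name a winner.

The two products are different rings, so I compare them next. The reaction energy in electronic energy between the separate, relaxed molecules of the two sides at ωB97M-V/def2-TZVP//B3LYP-D3(BJ)/def2-SVP in the gas phase on the methoxy-bearing carbon at carbon path, -54.7 kcal/mol, is higher than that on the methoxy-bearing carbon at oxygen path, -59.0 kcal/mol.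

One more pair of barriers remains to be read. The barrier in electronic energy above the separated molecules at B3LYP-D3(BJ)/def2-SVP in the gas phase on the methoxy-bearing carbon at oxygen path, 8.3 kcal/mol, and that on the methoxy-bearing carbon at carbon path, 9.1 kcal/mol, are about the same.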